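Which bonds change in `C1CC1C1([S@@H+:8][SiH2-:2])CC1>>C1CC1C1([S:8][SiH3:2])CC1`, and what is the molecule on each side?

The bond to make is Si2-H8, and the bond to break is S8-H8. As drawn, from left to right, this step is a shift of a hydrogen from sulfur to silicon in the Lewis adduct of a silylene with a single thiol molecule, the second half of the insertion into the S-H bond, computed in the gas phase.

On the left stands `[SiH2-:2][SH+:8]C1(C2CC2)CC1`, the adduct itself. Its sulfur, S8, carries a formal positive charge and holds H8, and it is also attached to a carbon of a three-membered ring, a carbon that bears a second three-membered ring. Its silicon, Si2, carries a formal negative charge and two hydrogens. The two formal charges cancel, and the molecule is neutral overall. S8 has three bonded partners here, and Si2 has three as well.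

On the right stands `[SiH3:2][S:8]C1(C2CC2)CC1`, a molecule with no formal charge on any atom. Si2 carries three hydrogens, the former H8 among them, and has four bonded partners. S8 holds no hydrogen and has two bonded partners. Each side of the step is one molecule, made of the same atoms.

Everything here is at B3LYP-D3(BJ)/def2-SVP in the gas phase, the geometries and harmonic frequencies too; in this class one molecule becomes another; for both reaction energies the reactant side's energy is taken off the product side's: a difference between the reactant and the product, each at its lowest located minimum. This step has an electronic reaction energy of -43.8 kcal/mol; with zero-point energy it stands at -42.8 kcal/mol: a correction of +1.0 kcal/mol. Zero-point energy is what vibrations hold even at absolute zero, and the correction is its change from the reactant side to the product side; no molecule is gained or lost here, so the correction reflects stiffer or softer vibrations, not more or fewer of them. Over 17,607 computed steps of every class in which one molecule becomes another (up to 26 non-hydrogen atoms), the middle one of the corrections is 0.0 kcal/mol; four in five stay between -0.9 kcal/mol and +1.9 kcal/mol; a step of an unknown class can go by the rule by the count of molecules: its electronic reaction energy alone, with a margin of 1.9 kcal/mol. The 141 steps counted for this class have their median correction at +0.8 kcal/mol, and four in five of the corrections lie between +0.7 kcal/mol and +1.0 kcal/mol; the step told here stands at the upper end of that range. Knowing the class sharpens the estimate: add 0.8 kcal/mol to the electronic reaction energy of a further step to reach the one with zero-point energy, margin 0.2 kcal/mol (how far that range reaches from its median: at least four in five of the counted steps stay within that margin); the two margins come from how far the corrections scatter; the error of the level itself is in neither. This step by the count of molecules: -43.8 kcal/mol unchanged, against -42.8 kcal/mol from the calculation, a gap of 1.0 kcal/mol, inside the count's margin of 1.9 kcal/mol. By the class's median, -43.8 kcal/mol plus 0.8 kcal/mol, the estimate for this step is -43.0 kcal/mol: a gap of 0.2 kcal/mol to the computed -42.8 kcal/mol, inside the class's margin of 0.2 kcal/mol; here the class's rule comes nearer.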